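`N/[N:2]=[C:8](\O)[NH:9][CH:3]=O`

Four atoms, N2, C8, N9 and C3, make up the ring of the reacting atoms at the saddle point of this step: `N/[N:2]=[C:8](\O)[NH:9][CH:3]=O>>[H]/[N:9]=[C:8](\O)[N:2](N)[CH:3]=O`. In this step, as in every member of its class, a carbon-nitrogen bond forms, a carbon-nitrogen bond breaks, a carbon-nitrogen single bond becomes a double bond and a carbon-nitrogen double bond becomes a single bond; the members are steps that start from one molecule, all from a public data set and recomputed here. Membership goes by the changing bonds and by which of them share an atom, not by what else the molecule bears; the largest member has 9 non-hydrogen atoms. The reactant is an open chain. An amino group sits on N2, and N2 carries a double bond to C8. C8 also bears a hydroxyl group and a single bond to N9. N9 bears one hydrogen and links C8 to C3. C3 is the carbon of a formyl group, with one hydrogen on it and a double bond to oxygen. The two nitrogens N2 and N9 stand on the same carbon, C8, and the formyl carbon C3 is bound to N9 alone. N9-C3 breaks and C3-N2 forms, in the same step. C8-N2 drops to a single bond, and N9-C8 rises to a double bond. What is new in the product is a nitrogen N2 bearing the amino group, the formyl carbon C3 and C8, and a nitrogen N9 bearing one hydrogen and the double bond to C8. Measured from the minimum at the reactant end of the path, the two barriers share one level, B3LYP-D3(BJ)/def2-SVP, which also gave geometries and harmonic frequencies; the gas counts as ideal, 1 atm, 298.15 K; in this class one molecule passes through the saddle point. To reach a free energy of activation the electronic barrier is corrected for zero-point energy, for thermal enthalpy and, through minus the temperature times its change, for entropy. The electronic barrier of this step, 49.6 kcal/mol, becomes 47.8 kcal/mol in free energy: the correction amounts to -1.8 kcal/mol. Four in five of 76 counted steps of the class show a correction from -3.2 kcal/mol to -0.7 kcal/mol, median -1.8 kcal/mol; this step's correction lies inside that range. For a further step of the class: its electronic barrier less 1.8 kcal/mol, margin 1.4 kcal/mol: enough in at least four of five counted steps. Applied here the rule yields 47.8 kcal/mol, the calculation 47.8 kcal/mol; that leaves 0.0 kcal/mol, which is inside the margin.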